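The opening thought on seeing the structures goes to the whole reaction as drawn: `[N-:8]=[N+:2]=[O:1].FC(F)C[C:6]#[CH:7]>>FC(F)C[c:6]1[o:1][n:2][n:8][cH:7]1`. As drawn, from left to right, this step is a 1,3-dipolar cycloaddition of nitrous oxide to an alkyne. Partner A is `[N-:8]=[N+:2]=[O:1]`, which bears O1, N2 and N8, and partner B is `[CH:7]#[C:6]CC(F)F`, which bears C6 and C7. Two bonds form, O1-C6 and N8-C7, and the ring that closes has five atoms: O1, N2, N8, C7 and C6. C6 carries the methylene link to the difluoromethyl group, and C7 carries a hydrogen.

The forecaster reasoned that partner A was a reluctant dipole with a stable, strongly polarized pi system. Its frontier orbitals should lie low and should be poorly matched to a simple alkyne. The triple bond would have to bend appreciably before either new bond was well formed. The forecaster concluded that the barrier would be high. The forecaster judged that two molecules becoming one would add a large free-energy cost on top of the electronic barrier.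

The same reading was extended to the shape of the saddle point. The forecaster reasoned that the terminal nitrogen N8 was the better nucleophile because it carried the negative charge, a premise that is probably mistaken, as that charge is only formal and the nucleophilic end of nitrous oxide is usually the oxygen. C7 was expected to be the more electrophilic terminus. The N8-C7 bond should therefore be the shorter of the two new bonds at the saddle point. The forecaster expected the transition state to lie in the central region, with bonds partially formed and the alkyne bent. The product ring should offer scant stabilization, and the reaction should be only moderately exothermic.

Now the calculation. Here the level is B3LYP-D3(BJ)/def2-TZVP//B3LYP-D3(BJ)/def2-SVP in the gas phase, energies are told in free energy (harmonic, 1 M) and a barrier is measured from the separated molecules, save where something else is named. The path has a single stage, and the saddle point on it carries a single imaginary frequency of 501i cm-1. One measure of the height of that saddle point is a barrier of 23.0 kcal/mol at B3LYP-D3(BJ)/def2-SVP in the gas phase, in electronic energy, above the separated molecules. The climb that concerns the reacting mixture comes to a barrier of 35.1 kcal/mol at B3LYP-D3(BJ)/def2-TZVP//B3LYP-D3(BJ)/def2-SVP in the gas phase, in free energy (harmonic, 1 M), above the separated molecules. The blind forecast of 42.0 kcal/mol for the barrier in free energy (harmonic, 1 M) above the separated molecules at B3LYP-D3(BJ)/def2-TZVP//B3LYP-D3(BJ)/def2-SVP in the gas phase came out 6.9 kcal/mol too high. The two sides of the step stand apart by a -26.7 kcal/mol reaction energy at B3LYP-D3(BJ)/def2-TZVP//B3LYP-D3(BJ)/def2-SVP in the gas phase, in free energy (harmonic, 1 M), between the separate, relaxed molecules of the two sides.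

Reshaping the two molecules is the next matter: the electronic distortion energy of partner B at B3LYP-D3(BJ)/def2-SVP in the gas phase, 8.8 kcal/mol, is smaller than that of partner A, 29.9 kcal/mol. Against this stands an electronic interaction energy of -15.6 kcal/mol between the two distorted partners at the transition state at B3LYP-D3(BJ)/def2-SVP in the gas phase. On the orbital side, the gap from the HOMO of partner B to the LUMO of partner A at B3LYP-D3(BJ)/def2-SVP, 7.3 eV, is smaller than the gap from the HOMO of partner A to the LUMO of partner B at B3LYP-D3(BJ)/def2-SVP, 10.0 eV.

The geometry of the saddle point comes next, starting with the oxygen end of the new ring. The optimised structure has an O1-C6 distance of 2.15 Å at the transition state. The forecast of 2.30 Å for O1-C6 came out 0.15 Å too long, which counts as a hit. At the nitrogen end, the same structure has an N8-C7 distance of 2.01 Å. The forecast of 2.10 Å for N8-C7 came out 0.09 Å too long, which counts as a hit.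

How far have the bonds come at this point? By bond order is meant the Wiberg bond order in the IAO basis, by charge the IAO charge, at B3LYP-D3(BJ)/def2-SVP. The saddle point has O1-C6 with a bond order of 0.27 at the transition state and N8-C7 with a bond order of 0.39. Within the old framework, the computed structure has C6-C7 with a bond order of 2.48. The two forming bonds have made 27% of their change in bond order on average. The blind forecast that the transition state would be central does not hold: this is an early transition state.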